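`O=C(C(F)(F)F)[C:8]#[N+:2][S-:9].C[C:1](c1c(F)c(F)c(F)c(F)c1F)=[O:3]`

A trifluoroacetyl group sits on C8, and a methyl group and a pentafluorophenyl ring sit on C1, in the step `O=C(C(F)(F)F)[C:8]#[N+:2][S-:9].C[C:1](c1c(F)c(F)c(F)c(F)c1F)=[O:3]>>C[C@@:1]1(c2c(F)c(F)c(F)c(F)c2F)[S:9][N:2]=[C:8](C(=O)C(F)(F)F)[O:3]1`. As drawn, from left to right, this step is a 1,3-dipolar cycloaddition of a nitrile sulfide to a carbonyl group. On the left stand two molecules. The nitrile sulfide is built on a chain of three labelled atoms: C8 is triply bonded to N2, N2 carries a formal positive charge, and S9, at the end of the chain, carries a formal negative charge. The only other neighbour of C8 is the carbonyl carbon of the trifluoroacetyl group. The second molecule is a ketone. C1 is its carbonyl carbon, doubly bonded to O3, and the methyl group and the aryl ring are its two carbon substituents. The aryl ring bears fluorine at all five positions open to it. On the right stands one molecule with no formal charges. Two bonds form: C8-O3 joins the carbon end of the nitrile sulfide to the ketone oxygen, and S9-C1 joins the sulfur end to the ketone carbon. No bond is gone entirely on the product side. O3-C1 drops to a single bond, and C8-N2, triple on the left, is a double bond on the right. The product contains a five-membered ring of two carbons, one nitrogen, one oxygen and one sulfur. In the product C1 has four different neighbours, namely the methyl carbon, the aryl carbon, O3 and S9, and the drawing gives this centre one configuration. C8 keeps the trifluoroacetyl group as a substituent on the ring. All energies are electronic energies in the gas phase; each reaction energy is taken between the separate, relaxed molecules of the two sides; both levels are run on one set of geometries, from B3LYP-D3(BJ)/def2-SVP. The reaction energy of this step is -21.6 kcal/mol at B3LYP/def2-SVP, -30.7 kcal/mol at B3LYP-D3(BJ)/def2-SVP, a shift of -9.1 kcal/mol. Among the 67 steps counted for this class, the median shift is -7.3 kcal/mol and eight of ten fall between -9.4 kcal/mol and -5.6 kcal/mol; this step, one of those counted, lies inside that span. For a further step in this class, the estimate of the reaction energy at B3LYP-D3(BJ)/def2-SVP is the value at B3LYP/def2-SVP less 7.3 kcal/mol, give or take 2.1 kcal/mol, that span's farthest reach from its median; such a margin covers the move from one level to the other and says nothing of the error left at the second. For this step the rule yields -21.6 kcal/mol less 7.3 kcal/mol, that is -28.9 kcal/mol; the calculation at B3LYP-D3(BJ)/def2-SVP has -30.7 kcal/mol, a gap of 1.8 kcal/mol, inside the margin; taken over unchanged, the value at B3LYP/def2-SVP would lie 9.1 kcal/mol from the one at B3LYP-D3(BJ)/def2-SVP. B3LYP-D3(BJ)/def2-SVP puts this step's reaction energy too high: on the same geometries ωB97M-V/def2-TZVP gives -40.4 kcal/mol.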